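A: Start from the drawing, `N/[N:9]=[N:8]/[C:7](N)=[CH2:3]`. C3 is a terminal methylene carbon, double-bonded to C7. C7 carries an amino group and is singly bonded to N8. N8 is double-bonded to N9, and N9 carries the other amino group.

B: So the reacting chain runs C3, C7, N8, N9, with one amino group on an inner atom and one on an end atom. And the product?

A: The product is `N[N:9]1[N:8]=[C:7](N)[CH2:3]1`. The two chain ends are joined there, so a ring closes. It has four members as drawn. C3-N9 forms. C7-C3 drops to a single bond, C7-N8 rises to a double bond, and N8-N9 drops to a single bond.

B: One new bond, then, and three bonds that trade their order around it. The reacting atoms form a ring of four atoms at the transition state. What do we want to know?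

A: Three things. How high is the climb? Where on the path does the transition state lie? How long is C3-N9 at the points we visit, and what is its bond order there?

B: Fix the conventions, then walk.

A: On energies, energies are given in electronic energy at B3LYP-D3(BJ)/def2-SVP in the gas phase, unless something else is named, and a barrier is counted from the minimum at the reactant end of the path. On bonding, bond orders are Wiberg bond orders in the IAO basis.

B: Take a point near the reactant end. The thing to look at is the gap between the methylene carbon and the nitrogen that bears the amino group.

A: In the calculation, 24% into the stretch of the path in which the bonds change, the electronic energy at B3LYP-D3(BJ)/def2-SVP in the gas phase stands at 20.4 kcal/mol above the minimum at the reactant end of the path; C3-N9 is 2.38 Å long (bond order 0.17).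

B: Next I want the top. Where is it, measured along the same stretch?

A: According to the computed path, the transition state comes at 68% of the stretch of the path in which the bonds change.

B: And how is that position to be judged?

A: On that count, judged by how far the bond changes have come, the transition state is late.

B: How high does it stand?

A: The saddle point gives a barrier in electronic energy above the minimum at the reactant end of the path at B3LYP-D3(BJ)/def2-SVP in the gas phase that comes to 36.9 kcal/mol.

B: Is there a second level on the same geometry?

A: Yes, and it yields a barrier in electronic energy above the minimum at the reactant end of the path at ωB97M-V/def2-TZVP//B3LYP-D3(BJ)/def2-SVP in the gas phase that comes to 36.7 kcal/mol.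

B: Does anything interrupt the way, a resting place between the two ends?

A: As the profile goes, the path runs in one stage.

B: Then go past the top, close to the product end. Look again at the same two atoms, now as neighbours in the ring, and at the energy that remains there.

A: At that end, 96% into the stretch of the path in which the bonds change, the electronic energy at B3LYP-D3(BJ)/def2-SVP in the gas phase stands at 25.4 kcal/mol above the minimum at the reactant end of the path; C3-N9 is 1.63 Å long (bond order 0.91).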